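`[C-:2]#[O+:7].O[CH:4]=[C:1]=[CH2:3]`

We begin at the reactant end of the path, with two molecules on the board. One is carbon monoxide, whose carbon is C2 and whose oxygen is O7. The other is a chain of three carbons, C4, C1 and C3, joined by two double bonds, with a hydroxyl group on C4 and two hydrogens on C3, one of them H3. The whole step, as drawn, is `[C-:2]#[O+:7].O[CH:4]=[C:1]=[CH2:3]>>O[CH:4]([CH:2]=[O:7])[C:1]#[CH:3]`.

Let us read the two sides against each other. On the product side C2 carries the former H3 and is bonded to C4, so two bonds form, C2-H3 and C4-C2, and one breaks, C3-H3. C2 takes its new partners from the two ends of the chain in the same step. C4-C1 drops to a single bond. C1-C3 is drawn as a triple bond on the product side, and C2-O7 is drawn as a double bond there, where carbon monoxide has a triple bond. C2 has become an aldehyde carbon, and C4 keeps its hydroxyl group. We trace the changing bonds around and meet C2, H3, C3, C1 and C4: at the transition state these five atoms form a ring, with C2-O7 outside it.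

Several things are open. How high is the saddle point? Where on the path does it lie? How many stages does the path have? And do C2-H3, C4-C2 and C3-H3 change together or one after the other?

Two conventions go in the corner of the board. Energies are given in electronic energy at B3LYP-D3(BJ)/def2-SVP in the gas phase, unless something else is named, and a barrier is counted from the complex of the two partners. Alongside that, charges are IAO charges and bond orders are Wiberg bond orders in the IAO basis.

Our eyes now go to three pairs of atoms: C2 and H3, C4 and C2, C3 and H3. 2% into the stretch of the path in which the bonds change, the electronic energy at B3LYP-D3(BJ)/def2-SVP in the gas phase stands at 13.7 kcal/mol above the complex of the two partners; C2-H3 is 2.18 Å long (bond order 0.04), C4-C2 is 2.46 Å long (0.08), C3-H3 is 1.11 Å long (0.88).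

Next we walk up to the top of the climb. The saddle point stands at a 43.7 kcal/mol barrier in electronic energy above the complex of the two partners at B3LYP-D3(BJ)/def2-SVP in the gas phase. Recomputed, the same saddle point comes to a 50.0 kcal/mol barrier in electronic energy above the complex of the two partners at ωB97M-V/def2-TZVP//B3LYP-D3(BJ)/def2-SVP in the gas phase.

How far along the path are we here? The transition state lies at 54% of the stretch of the path in which the bonds change, and judged by how far the bond changes have come, the transition state is central. As for the stages, the path has a single stage.

Now the sequence of the three bonds, which we mark one by one along the path. C2-H3 reaches half of its change at 52% of the stretch of the path in which the bonds change, C4-C2 reaches half of its change at 55% of that stretch, and C3-H3 reaches half of its change at 51% of that stretch.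

We cross the top and look again at the same three pairs of atoms, with H3 between C3 and C2. 76% into the stretch of the path in which the bonds change, the electronic energy at B3LYP-D3(BJ)/def2-SVP in the gas phase stands at 32.8 kcal/mol above the complex of the two partners; C2-H3 is 1.14 Å long (bond order 0.84), C4-C2 is 1.85 Å long (0.70), C3-H3 is 1.95 Å long (0.06). At 76% of that stretch the path is not yet at its end: the energy there lies 32.5 kcal/mol above the minimum at the product end of the path. The calculation closes with a reaction energy in electronic energy between the minima at the two ends of the path at B3LYP-D3(BJ)/def2-SVP in the gas phase that comes to 0.3 kcal/mol.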